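Start with what the drawings show. In `COC(/[CH:6]=[S+:1]/[O-:5])OC` and `[O-:5]/[S+:1]=[CH:6]/c1ccc(F)cc1`, C6 is doubly bonded to S1, S1 carries O5, and C6 bears a hydrogen and one further group: dimethoxymethyl in one member, 4-fluorophenyl in the other. The partner in both is `C[C:4]#[C:9]Br`, with a methyl group on C4 and a bromine on C9. The new bonds must be C6-C4 and O5-C9, and the product `COC(OC)[C@H:6]1[S:1][O:5][C:9](Br)=[C:4]1C` holds a five-membered ring. The varied group sits directly on C6, an atom that gains a bond.

What does a group on that atom do to the barrier? The forecaster reasoned that the aryl ring would conjugate with the carbon-sulfur double bond and stabilize the reactant. It reasoned that this conjugation would be lost as C6 pyramidalized. The forecaster judged that the saturated dimethoxymethyl group had no such conjugation to lose. It expected the dimethoxymethyl member to have the lower barrier, and it guessed a size for the gap.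

Barriers are counted from the separated molecules; unless something else is named they are given in electronic energy, in the gas phase, at ωB97M-V/def2-TZVP//B3LYP-D3(BJ)/def2-SVP. The blind forecast that the dimethoxymethyl member would have the lower barrier does not hold: the barrier in electronic energy above the separated molecules at ωB97M-V/def2-TZVP//B3LYP-D3(BJ)/def2-SVP in the gas phase for the 4-fluorophenyl member, 20.8 kcal/mol, is lower than that for the dimethoxymethyl member, 24.2 kcal/mol. On the size of the gap, the blind forecast of 2.0 kcal/mol for the gap by which the dimethoxymethyl member would lie below the other, both barriers taken in electronic energy above the separated molecules at ωB97M-V/def2-TZVP//B3LYP-D3(BJ)/def2-SVP in the gas phase, came out 5.4 kcal/mol too large. The barrier in electronic energy above the separated molecules at ωB97M-V/def2-TZVP//B3LYP-D3(BJ)/def2-SVP in the gas phase of the 4-fluorophenyl member lies 3.4 kcal/mol below that of the dimethoxymethyl member. A second energy is at hand for a sceptic to check against. The barrier in electronic energy above the separated molecules at B3LYP-D3(BJ)/def2-SVP in the gas phase for the 4-fluorophenyl member, 11.6 kcal/mol, is lower than that for the dimethoxymethyl member, 13.6 kcal/mol.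

What has to be known next is what each transition state looks like. The varied group stands on C6. The bond to ask about next is C6-C4. At this bond, C6-C4 at the transition state of the 4-fluorophenyl member, 2.31 Å, is longer than that bond at the transition state of the dimethoxymethyl member, 2.26 Å. And O5-C9, at the other end of the new ring? O5-C9 at the transition state of the 4-fluorophenyl member, 2.13 Å, is shorter than that bond at the transition state of the dimethoxymethyl member, 2.19 Å.

Distances are one measure; bond orders are another. Bond orders are Wiberg bond orders in the IAO basis, at B3LYP-D3(BJ)/def2-SVP. With those in hand, how far have the two forming bonds come? The mean share of their change in bond order that the two forming bonds have made at the transition state of the dimethoxymethyl member, 28%, and that at the transition state of the 4-fluorophenyl member, 28%, are about the same. Where does that put the saddle point on the path? The transition state is early in both members. How evenly do the two forming bonds change? The synchronicity at the transition state of the dimethoxymethyl member, 0.87, is smaller than that at the transition state of the 4-fluorophenyl member, 0.95. And which bond is further along in the 4-fluorophenyl member? At the transition state of the 4-fluorophenyl member, C6-C4 and O5-C9 are about equally far along.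

Where does the step end? The reaction energy in electronic energy between the separate, relaxed molecules of the two sides at ωB97M-V/def2-TZVP//B3LYP-D3(BJ)/def2-SVP in the gas phase for the 4-fluorophenyl member, -55.1 kcal/mol, is higher than that for the dimethoxymethyl member, -57.1 kcal/mol.

Does the barrier go along with the O5-C9 distance at the transition state in this pair?

In this pair the lower barrier in electronic energy above the separated molecules at ωB97M-V/def2-TZVP//B3LYP-D3(BJ)/def2-SVP in the gas phase goes with the shorter O5-C9 distance at the transition state.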